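Read as drawn, the partners are the nitrone `CC/[CH:7]=[N+:1](/C)[O-:2]` and the terminal alkyne `C1CC1[C:6]#[CH:8]`. The nitrone carbon C7 bears an ethyl group and one hydrogen and is double-bonded to N1. N1 carries a methyl group and a formal positive charge, and the neighbouring O2 bears the formal negative charge and no other group. In the alkyne, C6 carries the cyclopropyl group and C8 carries a hydrogen. The two ends of the dipole, C7 and O2, can meet the two ends of the triple bond in two ways. In `CC/[CH:7]=[N+:1](/C)[O-:2].C1CC1[C:6]#[CH:8]>>CC[C@H:7]1[N:1](C)[O:2][C:6](C2CC2)=[CH:8]1` the new bonds are C7-C8 and O2-C6, and the substituted carbon ends up at oxygen. In `CC/[CH:7]=[N+:1](/C)[O-:2].C1CC1[C:6]#[CH:8]>>CC[C@H:7]1[N:1](C)[O:2][CH:8]=[C:6]1C1CC1` the new bonds are C7-C6 and O2-C8, and the substituted carbon ends up at carbon. Each way closes a five-membered ring of O2, N1, C7, C6 and C8. On both paths C7-N1 drops to a single bond and C6-C8 drops to a double bond.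

The forecaster reasoned that C7 would be the more encumbered end of the dipole and that the bare O2 would be the more accessible one. It reasoned that a new C7-C6 bond would force the cyclopropyl and ethyl groups toward each other. The forecaster argued that pairing C7 with C8 would relieve that pressure and let C6 bond to the small oxygen. The forecaster pictured the filled orbital of the alkyne as largest at C8 and the empty orbital of the nitrone as largest at C7. The forecaster reasoned that matching these coefficients would favour C7-C8 and O2-C6. The forecaster expected that the path with the substituted carbon at oxygen would have the lower barrier. It judged that the gap would stay limited because the cyclopropyl group would be only moderately large and only a moderate donor.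

Unless something else is named, barriers are counted from the separated molecules and given in electronic energy, in the gas phase, at ωB97M-V/def2-TZVP//B3LYP-D3(BJ)/def2-SVP. The blind forecast that the substituted carbon at oxygen path would have the lower barrier holds: the barrier in electronic energy above the separated molecules at ωB97M-V/def2-TZVP//B3LYP-D3(BJ)/def2-SVP in the gas phase on the substituted carbon at oxygen path, 14.1 kcal/mol, is lower than that on the substituted carbon at carbon path, 15.9 kcal/mol. On the size of the separation, the blind forecast of 2.5 kcal/mol for the gap by which the substituted carbon at oxygen path would lie below the other, both barriers taken in electronic energy above the separated molecules at ωB97M-V/def2-TZVP//B3LYP-D3(BJ)/def2-SVP in the gas phase, came out 0.7 kcal/mol too large, which counts as a hit. The substituted carbon at oxygen path is favoured over the substituted carbon at carbon path, of the paths computed, and the barrier in electronic energy above the separated molecules at ωB97M-V/def2-TZVP//B3LYP-D3(BJ)/def2-SVP in the gas phase of the substituted carbon at oxygen path lies 1.8 kcal/mol below that of the substituted carbon at carbon path.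

The two products differ in one position. In `CC[C@@H:7]1[CH:8]=[C:6](C2CC2)[O:2][N:1]1C` the cyclopropyl group stands on the ring carbon bonded to O2, and in `CC[C@@H:7]1[C:6](C2CC2)=[CH:8][O:2][N:1]1C` it stands on the ring carbon bonded to C7. The ethyl group stays on C7 in both, and the methyl group stays on N1. The reaction energy in electronic energy between the separate, relaxed molecules of the two sides at ωB97M-V/def2-TZVP//B3LYP-D3(BJ)/def2-SVP in the gas phase on the substituted carbon at carbon path, -47.8 kcal/mol, is higher than that on the substituted carbon at oxygen path, -50.6 kcal/mol.

The two transition states share one shape: the reacting atoms form a ring of five atoms. The pair of forming bonds is what sets the two geometries apart. One saddle point has lengths of 2.17 Å for C7-C8 and 2.21 Å for O2-C6 at the transition state of the substituted carbon at oxygen path, and the other has lengths of 2.20 Å for C7-C6 and 2.11 Å for O2-C8 at the transition state of the substituted carbon at carbon path. For the progress of these bonds, the bond orders are of Wiberg's kind, in the IAO basis, at B3LYP-D3(BJ)/def2-SVP. The balance between the two forming bonds comes next: the synchronicity at the transition state of the substituted carbon at carbon path, 0.94, is larger than that at the transition state of the substituted carbon at oxygen path, 0.85. The mean share of their change in bond order that the two forming bonds have made at the transition state of the substituted carbon at carbon path, 31%, and that at the transition state of the substituted carbon at oxygen path, 30%, are about the same, and the transition state is early in both paths. Another pair of barriers comes from the geometry optimisations themselves: the barrier in electronic energy above the separated molecules at B3LYP-D3(BJ)/def2-SVP in the gas phase on the substituted carbon at oxygen path, 9.4 kcal/mol, is lower than that on the substituted carbon at carbon path, 11.3 kcal/mol.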